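`C[C:4](=[O:7])[CH:2]=[C:1]=[O:10].C[C:9](CCC#N)=[O:3]`

Start with what sits where. C1 is the central carbon of a ketene, double-bonded to O10 and to C2. C2 carries one hydrogen and is joined to C4, which bears a methyl group and the carbonyl oxygen O7. In the other molecule, C9 carries the carbonyl oxygen O3, a methyl group and a chain of two methylene groups that ends in a cyano group. The step as drawn: `C[C:4](=[O:7])[CH:2]=[C:1]=[O:10].C[C:9](CCC#N)=[O:3]>>C[C:4]1=[CH:2][C:1](=[O:10])[O:3][C@@:9](C)(CCC#N)[O:7]1`.

The step drawn here, read from left to right, is a [4+2] cycloaddition of an alpha-oxoketene with a carbonyl compound to a 1,3-dioxin-4-one.

Two bonds form: O7-C9 and C1-O3. C4-C2 rises to a double bond. O7-C4 drops to a single bond, C2-C1 drops to a single bond, and C9-O3 drops to a single bond. The product as drawn has a six-membered ring.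

From these structures one would expect O3 to attack the ketene carbon C1 with ease. The forecaster reasoned that a ketone would be a poorer partner than an aldehyde. It thought that the methyl group and the chain on C9 would add some cost in building the ring carbon. It expected the cyano group to lower the barrier slightly through mild inductive withdrawal. For the energy of reaction, the forecaster reasoned that two pi bonds would be traded for two strong carbon-oxygen single bonds. It expected the product to gain a conjugated enol-lactone unit. It concluded that the step should run clearly downhill.

For the height of the saddle point, unless something else is named, an energy here is an electronic energy at ωB97M-V/def2-TZVP on geometries from B3LYP-D3(BJ)/def2-SVP in the gas phase, and a barrier is counted from the separated molecules. The calculation arrives at a barrier in electronic energy above the separated molecules at ωB97M-V/def2-TZVP//B3LYP-D3(BJ)/def2-SVP in the gas phase that comes to 4.0 kcal/mol. The blind forecast of 18.0 kcal/mol for the barrier in electronic energy above the separated molecules at ωB97M-V/def2-TZVP//B3LYP-D3(BJ)/def2-SVP in the gas phase was 14.0 kcal/mol too high.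

Now go through the kinds of energy, one at a time. Zero-point energy is the vibrational energy that a molecule keeps even in its lowest quantum state. Including it brings a barrier in electronic energy with zero-point energy above the separated molecules at ωB97M-V/def2-TZVP//B3LYP-D3(BJ)/def2-SVP in the gas phase that comes to 5.9 kcal/mol. The next kind gives a barrier in enthalpy above the separated molecules at ωB97M-V/def2-TZVP//B3LYP-D3(BJ)/def2-SVP in the gas phase that comes to 5.2 kcal/mol. Then comes a barrier in free energy (harmonic, 1 atm) above the separated molecules at ωB97M-V/def2-TZVP//B3LYP-D3(BJ)/def2-SVP in the gas phase that comes to 19.6 kcal/mol. The Grimme treatment of low modes yields a barrier in free energy (low modes after Grimme, 1 atm) above the separated molecules at ωB97M-V/def2-TZVP//B3LYP-D3(BJ)/def2-SVP in the gas phase that comes to 20.2 kcal/mol. Changing the standard state brings a barrier in free energy (harmonic, 1 M) above the separated molecules at ωB97M-V/def2-TZVP//B3LYP-D3(BJ)/def2-SVP in the gas phase that comes to 17.7 kcal/mol. With both changes in place, the calculation has a barrier in free energy (low modes after Grimme, 1 M) above the separated molecules at ωB97M-V/def2-TZVP//B3LYP-D3(BJ)/def2-SVP in the gas phase that comes to 18.3 kcal/mol.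

Next, move the zero to the complex of the two partners. That zero gives a barrier in electronic energy above the complex of the two partners at ωB97M-V/def2-TZVP//B3LYP-D3(BJ)/def2-SVP in the gas phase that comes to 11.0 kcal/mol. The same zero carries a barrier in free energy (harmonic, 1 M) above the complex of the two partners at ωB97M-V/def2-TZVP//B3LYP-D3(BJ)/def2-SVP in the gas phase that comes to 14.0 kcal/mol.

The distance between the two zeros has its own number. Counted from the complex of the two partners the barrier in electronic energy at B3LYP-D3(BJ)/def2-SVP in the gas phase is 9.7 kcal/mol higher than counted from the separated molecules. Keep basis-set superposition in mind: with a double-zeta basis, partners that sit close use each other's basis functions, so the complex and the saddle point both come out a few kcal/mol too low relative to the separated molecules.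

Last, where the step leads. The step has a reaction energy in electronic energy between the separate, relaxed molecules of the two sides at ωB97M-V/def2-TZVP//B3LYP-D3(BJ)/def2-SVP in the gas phase that comes to -29.2 kcal/mol. The blind forecast of -22.0 kcal/mol for the reaction energy in electronic energy between the separate, relaxed molecules of the two sides at ωB97M-V/def2-TZVP//B3LYP-D3(BJ)/def2-SVP in the gas phase was 7.2 kcal/mol too high. The path has a reaction energy in electronic energy between the minima at the two ends of the path at ωB97M-V/def2-TZVP//B3LYP-D3(BJ)/def2-SVP in the gas phase that comes to -21.3 kcal/mol. The geometry method gives a reaction energy in electronic energy between the minima at the two ends of the path at B3LYP-D3(BJ)/def2-SVP in the gas phase that comes to -20.6 kcal/mol.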